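Two molecules, one ring to build: I start with what the paths share. `N#C[C:7]#[N+:8][O-:5]` is a three-atom chain, with C7 bonded to N8 and N8 bonded to O5, and a cyano group on C7. `O=C/[CH:9]=[CH:1]/c1ccco1` carries an alkene, C1 and C9, with a formyl group on C9 and a furan ring on C1. The two ends of the chain, C7 and O5, each take one alkene carbon. Whichever way this goes, two bonds form and a new ring closes with C7, N8, O5, C1 and C9 in it. That ring has five atoms. C1-C9 drops to a single bond on both routes. C7-N8 is drawn triple in the reactant and double in the product, on both routes. The cyano group, the formyl group and the furan ring stand outside the new ring.

Now the fork. It lies in which alkene carbon meets which end of the chain. On the formyl-bearing carbon at oxygen path, C7-C1 forms and O5-C9 forms: `N#C[C:7]#[N+:8][O-:5].O=C/[CH:9]=[CH:1]/c1ccco1>>N#C[C:7]1=[N:8][O:5][C@@H:9](C=O)[C@@H:1]1c1ccco1`. Going round the new ring, I read C7, N8, O5, C9, C1. In `N#C[C:7]1=[N:8][O:5][C@@H:9](C=O)[C@@H:1]1c1ccco1` the formyl group stands on the ring carbon bonded to O5. On the formyl-bearing carbon at carbon path, C7-C9 forms and O5-C1 forms: `N#C[C:7]#[N+:8][O-:5].O=C/[CH:9]=[CH:1]/c1ccco1>>N#C[C:7]1=[N:8][O:5][C@H:1](c2ccco2)[C@H:9]1C=O`. Going round this ring, I read C7, N8, O5, C1, C9. In `N#C[C:7]1=[N:8][O:5][C@H:1](c2ccco2)[C@H:9]1C=O` the formyl group stands on the ring carbon bonded to C7.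

Three things are open. How far have the new bonds come at each transition state? How high is each barrier? How do the two products compare in energy? I take the paths in turn.

At each transition state the reacting atoms form a ring of five atoms, and the formyl group is s-cis to the reacting C1-C9 double bond. I need a yardstick for the bonds. By bond order is meant the Wiberg bond order in the IAO basis, at B3LYP-D3(BJ)/def2-SVP.

I begin with the formyl-bearing carbon at oxygen path. How far has each new bond come? C7-C1 has covered 36% of the way to its product bond order at the transition state of the formyl-bearing carbon at oxygen path. Then, O5-C9 has covered 24% of the way to its product bond order. The calculation also gives a synchronicity of 0.81 at the transition state of the formyl-bearing carbon at oxygen path.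

Now the formyl-bearing carbon at carbon path, with the same question. C7-C9 has covered 30% of the way to its product bond order at the transition state of the formyl-bearing carbon at carbon path. Then, O5-C1 has covered 19% of the way to its product bond order. The optimised structure has a synchronicity of 0.76 at the transition state of the formyl-bearing carbon at carbon path.

Energies next, and I fix what they mean: unless something else is named, an energy here is an electronic energy at ωB97M-V/def2-TZVP on geometries from B3LYP-D3(BJ)/def2-SVP in the gas phase, and a barrier is counted from the separated molecules.

I take the products now. How do they compare? In the calculation, the reaction energy in electronic energy between the separate, relaxed molecules of the two sides at ωB97M-V/def2-TZVP//B3LYP-D3(BJ)/def2-SVP in the gas phase on the formyl-bearing carbon at oxygen path, -43.0 kcal/mol, and that on the formyl-bearing carbon at carbon path, -43.1 kcal/mol, are about the same. I leave that as it stands and move on.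

Now the two barriers. As computed, from the formyl-bearing carbon at oxygen path to the formyl-bearing carbon at carbon path the barrier in electronic energy above the separated molecules at ωB97M-V/def2-TZVP//B3LYP-D3(BJ)/def2-SVP in the gas phase goes down by 1.8 kcal/mol, from 15.1 kcal/mol to 13.3 kcal/mol. With both barriers in hand, I commit: the formyl-bearing carbon at carbon path is favoured over the formyl-bearing carbon at oxygen path, of the paths computed.

What sets the two transition states apart? I go one question at a time. How much bond change has each one made? The mean share of their change in bond order that the two forming bonds have made at the transition state of the formyl-bearing carbon at oxygen path, 30%, is larger than that at the transition state of the formyl-bearing carbon at carbon path, 24%. Where do they lie along their paths? The transition state is early in both paths.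

Last, I look at the two barriers at the level used for the geometries: the barrier in electronic energy above the separated molecules at B3LYP-D3(BJ)/def2-SVP in the gas phase on the formyl-bearing carbon at carbon path, 9.1 kcal/mol, is lower than that on the formyl-bearing carbon at oxygen path, 12.2 kcal/mol.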